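`O=[N:7][NH:4][CH2:5][OH:1]`

Four atoms carry every change in this step: O1, C5, N4 and N7, and at the saddle point they form a ring of four. The reactant `O=[N:7][NH:4][CH2:5][OH:1]` has them in a chain. O1 is the hydroxyl oxygen on the methylene carbon C5, C5 is bonded to N4, and N4 is bonded to the nitroso nitrogen N7. The products are `[NH:4]=[CH2:5]` and `O=[N:7][OH:1]`. Reading one side against the other gives the list of changes. O1-N7 forms. N4-N7 breaks. C5-O1 breaks. C5-N4 rises to a double bond. The hydroxyl group thus leaves carbon and arrives at the nitroso nitrogen with its hydrogen still attached, and one molecule becomes two.

What has to be known before any height can be quoted? A barrier is a number at some level, counted from some starting point. The convention reads as follows: what follows is electronic energy at B3LYP-D3(BJ)/def2-SVP in the gas phase wherever nothing else is named, with each barrier counted from the minimum at the reactant end of the path. The saddle point and the minima on both sides of it were optimised at that level, and every other level is a single point on those geometries.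

How high is the climb through the four-membered ring, and how does the figure stand when the functional and the basis set are exchanged? The calculation finds that on the geometries optimised at B3LYP-D3(BJ)/def2-SVP, the saddle point's and those of the minima on both sides, the barrier in electronic energy above the minimum at the reactant end of the path in the gas phase comes to 64.2 kcal/mol at B3LYP/def2-SVP, 72.1 kcal/mol at M06-2X/def2-TZVP, 67.1 kcal/mol at ωB97M-V/def2-TZVP and 63.4 kcal/mol at B3LYP-D3(BJ)/def2-SVP.

What does the fragmentation cost from end to end? At the geometry's own level the calculation gives a reaction energy of 30.0 kcal/mol in electronic energy between the minima at the two ends of the path at B3LYP-D3(BJ)/def2-SVP in the gas phase. With the dispersion term left out it gives a reaction energy of 29.1 kcal/mol in electronic energy between the minima at the two ends of the path at B3LYP/def2-SVP//B3LYP-D3(BJ)/def2-SVP in the gas phase. The next functional in the series yields a reaction energy of 31.2 kcal/mol in electronic energy between the minima at the two ends of the path at M06-2X/def2-TZVP//B3LYP-D3(BJ)/def2-SVP in the gas phase. The remaining one yields a reaction energy of 27.9 kcal/mol in electronic energy between the minima at the two ends of the path at ωB97M-V/def2-TZVP//B3LYP-D3(BJ)/def2-SVP in the gas phase.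

Now the shifts in the barrier against the geometry's own level, in the same order. What does the dispersion term alone do? According to the calculation, at B3LYP-D3(BJ)/def2-SVP, in electronic energy, the D3(BJ) dispersion term moves the barrier, counted from the minimum at the reactant end of the path, by 0.8 kcal/mol, which counts as about the same. What comes of exchanging functional and basis set at once? For the one pairing, going from B3LYP-D3(BJ)/def2-SVP to M06-2X/def2-TZVP//B3LYP-D3(BJ)/def2-SVP, in electronic energy in the gas phase, raises the barrier, counted from the minimum at the reactant end of the path, by 8.7 kcal/mol. For the other pairing, going from B3LYP-D3(BJ)/def2-SVP to ωB97M-V/def2-TZVP//B3LYP-D3(BJ)/def2-SVP, in electronic energy in the gas phase, raises the barrier, counted from the minimum at the reactant end of the path, by 3.8 kcal/mol.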